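`C/[C:6](=[N:8]/O)[O:4][CH:2]=O`

Four atoms make up the ring in which the bonds change at the saddle point: N8, C6, O4 and C2. In the reactant `C/[C:6](=[N:8]/O)[O:4][CH:2]=O` the formyl carbon C2 hangs on O4, and O4 is bound to C6, which carries a methyl group and a double bond to N8. N8 in turn bears a hydroxyl group. In the product `C[C:6]([N:8](O)[CH:2]=O)=[O:4]` the formyl group stands on nitrogen. The drawn structures say what this takes. N8-C2 forms. C2-O4 breaks. C6-O4 rises to a double bond, and N8-C6 drops to a single bond. The formyl group thus passes from oxygen to nitrogen across C6, and the whole event is one step.

The saddle point and the minima on both sides of it were optimised at B3LYP-D3(BJ)/def2-SVP in the gas phase; each of the other levels enters as a single point on those structures. Two questions are open for this case. By how much does the barrier differ when the level is exchanged? And how high is the barrier itself at each level?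

A convention is needed before any energy is quoted: energies are given in electronic energy at B3LYP-D3(BJ)/def2-SVP in the gas phase, unless something else is named, and a barrier is counted from the minimum at the reactant end of the path.

The shifts come before the absolute values. The level closest in name to the geometry's own is taken as the opening case: going from B3LYP-D3(BJ)/def2-SVP to B3LYP/def2-SVP//B3LYP-D3(BJ)/def2-SVP, in electronic energy in the gas phase, moves the barrier, counted from the minimum at the reactant end of the path, by 0.9 kcal/mol, which counts as about the same. The remaining level differs in both parts of its name, and here going from B3LYP-D3(BJ)/def2-SVP to ωB97M-V/def2-TZVP//B3LYP-D3(BJ)/def2-SVP, in electronic energy in the gas phase, moves the barrier, counted from the minimum at the reactant end of the path, by 0.1 kcal/mol, which counts as about the same.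

What these statements cover is this saddle point and these three levels, and nothing beyond them. As for the absolute height of the formyl transfer, the barrier in electronic energy above the minimum at the reactant end of the path in the gas phase, always with the saddle point and the minima on both sides as optimised at B3LYP-D3(BJ)/def2-SVP, comes to 47.5 kcal/mol at B3LYP-D3(BJ)/def2-SVP, 48.4 kcal/mol at B3LYP/def2-SVP and 47.6 kcal/mol at ωB97M-V/def2-TZVP.

The reaction energies are a separate matter, counted between the two minima. At the geometry's own level the calculation yields a reaction energy in electronic energy between the minima at the two ends of the path at B3LYP-D3(BJ)/def2-SVP in the gas phase that comes to -17.3 kcal/mol. The second level in the same order has a reaction energy in electronic energy between the minima at the two ends of the path at B3LYP/def2-SVP//B3LYP-D3(BJ)/def2-SVP in the gas phase that comes to -16.9 kcal/mol. For the third level the computed result is a reaction energy in electronic energy between the minima at the two ends of the path at ωB97M-V/def2-TZVP//B3LYP-D3(BJ)/def2-SVP in the gas phase that comes to -15.3 kcal/mol.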